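I read the groups off the drawing. The methoxy member runs as `CO[C:1]([C:6](C)=[CH2:3])=[CH2:8].FC(F)[CH:7]=[O:9]>>CO[C:1]1=[C:6](C)[CH2:3][O:9][C@@H:7](C(F)F)[CH2:8]1`. The diene `[CH2:3]=[C:6](C)[C:1](=[CH2:8])OC` has a methoxy group on C1 and a methyl group on C6. The aldehyde `[O:9]=[CH:7]C(F)F` has a difluoromethyl group on C7. Two bonds form, C8-C7 and C3-O9. C7-O9 drops to a single bond. C8-C1 and C6-C3 drop to single bonds as well, and C1-C6 rises to a double bond. The product ring has six atoms.

The other member starts from `[CH2:3]=[C:6](C)[C:1](=[CH2:8])CC`. Ethyl stands on C1 in place of methoxy, and nothing else in the drawing differs. I fix the position of the change. C1 takes no new bond to the aldehyde. C1 is the neighbour of C8, and C8 does take one.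

From these structures one would expect the two fluorine atoms to make C7 a strong electrophile. The forecaster reasoned that positive charge would build on C1 while C8-C7 formed. The forecaster thought that ethyl would give that charge only a weak push. It thought that the methoxy oxygen would stabilise the charge directly through its lone pair. The forecaster expected the methoxy member to have the distinctly lower barrier. It expected a gap of the usual size for an alkoxy group in place of an alkyl group.

The level is ωB97M-V/def2-TZVP//B3LYP-D3(BJ)/def2-SVP in the gas phase, the energies are given in electronic energy and a barrier is counted from the separated molecules, unless something else is named. The blind forecast that the methoxy member would have the lower barrier holds: the barrier in electronic energy above the separated molecules at ωB97M-V/def2-TZVP//B3LYP-D3(BJ)/def2-SVP in the gas phase for the methoxy member, 15.8 kcal/mol, is lower than that for the ethyl member, 19.0 kcal/mol. Now the size of the gap. The blind forecast of 5.0 kcal/mol for the gap by which the methoxy member would lie below the other, both barriers taken in electronic energy above the separated molecules at ωB97M-V/def2-TZVP//B3LYP-D3(BJ)/def2-SVP in the gas phase, came out 1.8 kcal/mol too large, which counts as a hit. In the calculation, the barrier in electronic energy above the separated molecules at ωB97M-V/def2-TZVP//B3LYP-D3(BJ)/def2-SVP in the gas phase of the ethyl member lies 3.2 kcal/mol above that of the methoxy member.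

I go to the two transition states. By bond order is meant the Wiberg bond order in the IAO basis, by charge the IAO charge, at B3LYP-D3(BJ)/def2-SVP. The bond to ask about now is C8-C7, at the neighbour of C1. C8-C7 at the transition state of the ethyl member, 2.03 Å, is longer than that bond at the transition state of the methoxy member, 1.88 Å. I note that and take the other new bond. C3-O9 at the transition state of the ethyl member, 2.13 Å, is shorter than that bond at the transition state of the methoxy member, 2.30 Å.

Next I compare the two bonds inside each member. C8-C7 is further along than C3-O9 at the transition state of the methoxy member. For the other member, at the transition state of the ethyl member, C3-O9 is less advanced than C8-C7. As for the place on the path, the transition state is early in both members.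

I turn to the reacting atoms, one at a time. The charge on C8 at the transition state of the methoxy member, -0.35 e, is more negative than that at the transition state of the ethyl member, -0.30 e. Across the new bond, on its aldehyde carbon, the charge on C7 at the transition state of the methoxy member, 0.14 e, and that at the transition state of the ethyl member, 0.12 e, are about the same. I move on to the oxygen. The charge on O9 at the transition state of the ethyl member, -0.45 e, is more positive than that at the transition state of the methoxy member, -0.52 e.

Now the far end of the step, the product. The reaction energy in electronic energy between the separate, relaxed molecules of the two sides at ωB97M-V/def2-TZVP//B3LYP-D3(BJ)/def2-SVP in the gas phase for the ethyl member, -35.2 kcal/mol, is lower than that for the methoxy member, -31.3 kcal/mol.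

Another pair of barriers remains, taken at the level of the geometries. The barrier in electronic energy above the separated molecules at B3LYP-D3(BJ)/def2-SVP in the gas phase for the ethyl member, 11.8 kcal/mol, is higher than that for the methoxy member, 9.2 kcal/mol.

I come back to the two distances. Does the C3-O9 distance go along with the barrier in this pair?

In this pair the lower barrier in electronic energy above the separated molecules at ωB97M-V/def2-TZVP//B3LYP-D3(BJ)/def2-SVP in the gas phase goes with the longer C3-O9 distance at the transition state.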